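The forecaster could see the structures, the bonds that change, the level, the medium and the question put to it. It saw no number of the calculation: no energy, no length, no bond order. The step is drawn as `[CH2:1]=[S+:6][O-:7].C=CC(=O)[CH:2]=[CH2:3]>>C=CC(=O)[C@@H:2]1[CH2:1][S:6][O:7][CH2:3]1`.

The step drawn here, read from left to right, is a 1,3-dipolar cycloaddition of a sulfine (a thiocarbonyl oxide) to an alkene.

Partner A is `[CH2:1]=[S+:6][O-:7]`, which bears C1, S6 and O7, and partner B is `C=CC(=O)[CH:2]=[CH2:3]`, which bears C2 and C3. In partner A, C1 is a methylene end double-bonded to S6, and S6 carries O7, with a formal positive charge on S6 and a formal negative charge on O7. Partner A thus offers carbon at one end and oxygen at the other. Partner B has two vinyl groups on one carbonyl carbon, and one of them reacts as drawn: C3 is its terminal carbon and C2 is the carbon bound to the carbonyl.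

Which bonds change in the drawing? Two bonds form, C1-C2 and O7-C3, and they close a five-membered ring that runs through C1, S6, O7, C3 and C2. C1-S6 drops to a single bond, and C2-C3 drops to a single bond. The carbonyl and the second vinyl group stay outside the ring.

What should the two new bonds look like to somebody with only these drawings? The forecaster reasoned that the sulfine would carry most of its negative charge on O7. It thought that the carbonyl would draw density away from C3 and leave that carbon electron-poor. The forecaster concluded that O7 would be the natural match for C3. It expected O7-C3 to be clearly the shorter new bond at the transition state, with C1-C2 still long and C2 only loosely engaged.

How high should the climb be? The forecaster reasoned that a small and highly polarized dipole meeting an activated alkene should keep the barrier down.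

Where on the path should the transition state stand? The forecaster inferred that it would lie early, since the new bonds would still be long there and the pi systems of the reactants would be largely intact.

What stands at the top of the computed path? The transition state is exo, with the carbonyl group s-cis to the reacting C2-C3 double bond, and its reacting atoms form a ring of five. It shows a single imaginary frequency of 433i cm-1.

How long are the new bonds? The computed path closes with C1-C2 at 1.55 Å at the product end of the path and O7-C3 at 1.42 Å. The optimised geometry has C1-C2 at 2.38 Å at the transition state. The forecast of 2.30 Å for C1-C2 came out 0.08 Å too short, which counts as a hit. For the bond from oxygen to carbon, the same geometry gives O7-C3 at 1.97 Å. The forecast of 2.05 Å for O7-C3 came out 0.08 Å too long, which counts as a hit.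

What about the electrons between these atoms? The bond orders are of Wiberg's kind, in the IAO basis and the charges are IAO charges, at B3LYP-D3(BJ)/def2-SVP. On that scale the calculation has C1-C2 with a bond order of 0.31 at the transition state and O7-C3 with a bond order of 0.43. Among the bonds already present, it has C1-S6 with a bond order of 1.43, C2-C3 with a bond order of 1.43 and S6-O7 with a bond order of 1.11. C1-C2 has made 31% of its change in bond order, and O7-C3 has made 43% of its change in bond order. C1-C2 makes up 52% of the stretching of the two forming bonds in the imaginary mode, and O7-C3 makes up 48% of the stretching of the two forming bonds in the imaginary mode. Along the path the bonds change in one stage. The two forming bonds have made 37% of their change in bond order on average at the transition state. The blind forecast that the transition state would be early holds: the transition state is early.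

Charges on the reacting atoms are the next question. On oxygen the calculation has O7 with a charge of -0.78 e at the reactant end of the path and O7 with a charge of -0.65 e at the transition state. The methylene end shows C1 with a charge of -0.55 e at the reactant end of the path and C1 with a charge of -0.44 e at the transition state. The alkene carbons show C2 with a charge of -0.20 e at the reactant end of the path and C2 with a charge of -0.24 e at the transition state, then C3 with a charge of -0.20 e at the reactant end of the path and C3 with a charge of -0.14 e at the transition state. Between the partners, the calculation has a net charge of 0.01 e on partner A at the transition state and a net charge of -0.01 e on partner B at the transition state.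

What does it cost to reach this structure? Unless something else is named, an energy here is an electronic energy at PBE0-D3(BJ)/def2-TZVP on geometries from B3LYP-D3(BJ)/def2-SVP in the gas phase, and a barrier is counted from the separated molecules. The two partners can be taken apart at the top of the path. The electronic distortion energy of partner B at B3LYP-D3(BJ)/def2-SVP in the gas phase, 8.1 kcal/mol, is smaller than that of partner A, 11.6 kcal/mol. The 11.6 kcal/mol of electronic energy to distort partner A, the 8.1 kcal/mol of electronic energy to distort partner B and the electronic interaction energy of -13.6 kcal/mol between them add up to the barrier of 6.1 kcal/mol in electronic energy above the separated molecules at B3LYP-D3(BJ)/def2-SVP in the gas phase.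

The step as a whole comes with a -35.9 kcal/mol reaction energy in electronic energy between the separate, relaxed molecules of the two sides at PBE0-D3(BJ)/def2-TZVP//B3LYP-D3(BJ)/def2-SVP in the gas phase. For the climb itself, the calculation arrives at a barrier of 12.3 kcal/mol in electronic energy above the separated molecules at PBE0-D3(BJ)/def2-TZVP//B3LYP-D3(BJ)/def2-SVP in the gas phase. The blind forecast of 14.0 kcal/mol for the barrier in electronic energy above the separated molecules at PBE0-D3(BJ)/def2-TZVP//B3LYP-D3(BJ)/def2-SVP in the gas phase came out 1.7 kcal/mol too high, which counts as a hit.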